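`C[C@:4]1(c2cccnc2)[CH2:8][O:6][C:1]1=O`

Groups at the reacting atoms, straight off the drawing: C4 bears a methyl group and a pyridine ring, joined through the ring carbon meta to the nitrogen; C1 bears a carbonyl oxygen; C8 is a methylene carbon. The whole step as drawn: `C[C@:4]1(c2cccnc2)[CH2:8][O:6][C:1]1=O>>C[C:4](c1cccnc1)=[C:1]=O.[CH2:8]=[O:6]`. The step drawn here, read from left to right, is a [2+2] cycloreversion of a beta-lactone to a ketene and a carbonyl compound.

The left side is one molecule, `C[C@:4]1(c2cccnc2)[CH2:8][O:6][C:1]1=O`, with a four-membered ring made of C4, C8, O6 and C1, and O6 as the ring oxygen. C4 is a stereocentre as drawn. The right side has two molecules: the ketene `C[C:4](=[C:1]=O)c1cccnc1` and formaldehyde `[CH2:8]=[O:6]`. Two bonds break, C4-C8 and O6-C1, and they lie on opposite edges of the ring. C4-C1 rises to a double bond, which gives the ketene its chain of C4, C1 and the carbonyl oxygen. C8-O6 rises to a double bond as well, and that is the carbonyl group of formaldehyde. Every bond on the right joins atoms that are already bonded on the left, so the new feature is bond order, with no new connection between atoms. On the right, C4 has three neighbours, the methyl carbon, the pyridine carbon and C1, and it is a stereocentre no longer.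

Both levels are run on one set of geometries, from B3LYP-D3(BJ)/def2-SVP; each reaction energy is taken between the separate, relaxed molecules of the two sides; all energies are electronic energies in the gas phase. This step's reaction energy is 30.5 kcal/mol at B3LYP/def2-SVP and 35.1 kcal/mol at B3LYP-D3(BJ)/def2-SVP, a shift of +4.6 kcal/mol. Over 167 counted steps of this class, the same change of level shifts the reaction energy by +5.4 kcal/mol in the median, by +3.8 kcal/mol to +6.6 kcal/mol in eight of ten; this step is among those counted and lies inside that span. With a further step of this class in hand, add 5.4 kcal/mol to the value at B3LYP/def2-SVP, and the result estimates that step's reaction energy at B3LYP-D3(BJ)/def2-SVP; 1.6 kcal/mol is the margin, as far as that span reaches from the median; that margin is on the change of level alone. Worked on this step, 30.5 kcal/mol plus 5.4 kcal/mol makes 35.9 kcal/mol, where B3LYP-D3(BJ)/def2-SVP gives 35.1 kcal/mol, 0.8 kcal/mol away, inside the margin.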